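The question: for the step `COc1cccc([C@@H:3]([CH:8]=[CH2:1])[O:9][C:2](C(F)(F)F)=[NH:7])c1>>COc1cccc(/[CH:3]=[CH:8]\[CH2:1][NH:7][C:2](C(F)(F)F)=[O:9])c1`, how high is the barrier, how long are the forming and the breaking bond at the transition state, and where on the path does that transition state lie?

The forecaster saw the structures, the bonds that change, the level, the medium and what was asked. It saw no number of the calculation. As drawn, from left to right, this step is a [3,3]-sigmatropic rearrangement of an allylic imidate to an amide (the Overman type).

In the reactant, C3 bears the aryl ring with its methoxy group, the alkene carbon C8 and O9. O9 is joined to C2, which bears the trifluoromethyl group and N7. C8 is doubly bonded to C1. As drawn, N7-C1 forms and O9-C3 breaks. C8-C1 drops to a single bond and C3-C8 rises to a double bond. C2-O9 rises to a double bond and N7-C2 drops to a single bond.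

The forecaster reasoned that the aryl ring would take up positive character at C3 as O9-C3 stretches, so that the breaking bond should run ahead of the forming one. The forecaster argued that the trifluoromethyl group would make O9 a better leaving partner and temper the nucleophilicity of N7. It expected O9-C3 to be already stretched at the transition state and N7-C1 to be still long. The forecaster concluded that the transition state should be central, since bond breaking should be advanced, bond forming should not, and the exothermic amide formation should pull the saddle toward the reactant side. The forecaster reasoned that the benzylic position should lower the barrier, and that an axial aryl group should raise it slightly.

Start with the geometry. The calculation begins from O9-C3 measuring 1.46 Å at the reactant end of the path. Next comes O9-C3 measuring 2.06 Å at the transition state. The forecast of 2.02 Å for O9-C3 proved 0.04 Å too short, which counts as a hit.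

The new bond stands with N7-C1 measuring 1.45 Å at the product end of the path. The computed path has N7-C1 measuring 2.32 Å at the transition state. The forecast of 2.30 Å for N7-C1 proved 0.02 Å too short, which counts as a hit. The reacting atoms form a ring of six atoms, arranged as a chair at the saddle point.

Now the look of the transition state. By bond order is meant the Wiberg bond order in the IAO basis, by charge the IAO charge, at B3LYP-D3(BJ)/def2-SVP. The computed structure has an N7-C1 bond order of 0.24 at the transition state and an O9-C3 bond order of 0.31. The ring also carries a C2-O9 bond order of 1.39 and an N7-C2 bond order of 1.57. Beside them stand a C3-C8 bond order of 1.34 and a C8-C1 bond order of 1.59.

How far have the two bonds come? O9-C3 has covered 64% of the way to its product bond order, and N7-C1 has covered 24% of the way to its product bond order. Along the path the bonds change in one stage. Along the path O9-C3 changes before N7-C1. The two forming and breaking bonds have made 44% of their change in bond order on average at the transition state. The blind forecast that the transition state would be central holds: the saddle point is central.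

The energies remain. The level is ωB97M-V/def2-TZVP//B3LYP-D3(BJ)/def2-SVP in the gas phase, the energies are given in electronic energy with zero-point energy and a barrier is counted from the reactant at its lowest located minimum, unless something else is named. The step carries a reaction energy of -17.0 kcal/mol between the reactant and the product, each at its lowest located minimum, in electronic energy with zero-point energy at ωB97M-V/def2-TZVP//B3LYP-D3(BJ)/def2-SVP in the gas phase. The calculation gives a barrier that comes to 35.5 kcal/mol above the reactant at its lowest located minimum, in electronic energy with zero-point energy at ωB97M-V/def2-TZVP//B3LYP-D3(BJ)/def2-SVP in the gas phase. The blind forecast of 25.0 kcal/mol for the barrier in electronic energy with zero-point energy above the reactant at its lowest located minimum at ωB97M-V/def2-TZVP//B3LYP-D3(BJ)/def2-SVP in the gas phase proved 10.5 kcal/mol too low.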